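The forecaster could see the structures, the bonds that change, the level and the medium. It could see no number of the calculation. The reaction is `C[C:3](C)=[N+:7]=[N-:9].C[C:2](C)=[CH:8]C(=O)C(F)(F)F>>C[C:3]1(C)[N:7]=[N:9][C@@H:8](C(=O)C(F)(F)F)[C:2]1(C)C`. The step drawn here, read from left to right, is a 1,3-dipolar cycloaddition of a diazo compound to an alkene. Partner A is `C[C:3](C)=[N+:7]=[N-:9]`, which bears C3, N7 and N9, and partner B is `C[C:2](C)=[CH:8]C(=O)C(F)(F)F`, which bears C2 and C8.

In partner A, C3 carries two methyl groups and is doubly bonded to N7, which bears the formal positive charge, and N9 is the terminal nitrogen with the formal negative charge. In partner B, C2 carries two methyl groups and is doubly bonded to C8, and C8 carries one hydrogen and a trifluoroacetyl group. Two bonds form, C3-C2 and N9-C8, and they close a five-membered ring made of C3, N7, N9, C8 and C2. C3-N7 drops to a single bond, and C2-C8 drops to a single bond. As drawn, N7 and N9 are doubly bonded on both sides of the arrow. The transition state is s-cis: the oxygen of the carbonyl group on C8 lies on the same side of its bond to C8 as the double bond C2-C8.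

The forecaster reasoned that the trifluoroacetyl group would pull electron density from the alkene. It reasoned that C2 should be the natural site of attack for the electron-rich carbon C3. The forecaster thought the two methyl groups on C3 would raise its donor character and favour a low barrier. The new bond C3-C2 would join two fully substituted carbons, and the forecaster reasoned that this should keep that bond long at the transition state. The forecaster expected N9-C8 to advance further and to be the shorter of the two. The forecaster judged that the good electronic match would be offset by the fully substituted carbon pair and by the entropic cost of a bimolecular closure. The forecaster concluded with one figure for the free-energy barrier above the complex of the two partners. The forecaster assumed that a strongly exergonic step with this pair of carbons would have a central transition state with both bonds partly formed.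

How long are the new bonds at the saddle point? The optimised structure has a C3-C2 distance of 2.18 Å at the transition state. The forecast of 2.45 Å for C3-C2 came out 0.27 Å too long. The second new bond comes with an N9-C8 distance of 2.42 Å. The forecast of 2.25 Å for N9-C8 came out 0.17 Å too short. The finished ring has a C3-C2 distance of 1.58 Å at the product end of the path and an N9-C8 distance of 1.50 Å.

How far have the bonds travelled by that point? The charges are IAO charges and the bond orders are of Wiberg's kind, in the IAO basis, at B3LYP-D3(BJ)/def2-SVP. The new contacts stand at a bond order of 0.41 for C3-C2 at the transition state and a bond order of 0.20 for N9-C8. The bonds of the starting molecules stand at a bond order of 1.18 for C3-N7, a bond order of 1.37 for C2-C8 and a bond order of 2.36 for N7-N9. The path runs in one stage. C3-C2 is further along than N9-C8 at the transition state, with a synchronicity of 0.65 at the transition state. C3-C2 has made 43% of its change in bond order at the transition state, and N9-C8 has made 21% of its change in bond order. The blind forecast that N9-C8 would advance further and be the shorter of the two does not hold. On average the two forming bonds stand at 32% of their change in bond order. The blind forecast that the transition state would be central does not hold: the transition state is early.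

What happens to the charge? At the saddle point, partner A has given up 0.24 e of charge at the transition state, and partner B has taken up 0.24 e of charge at the transition state. In partner A the path leads from C3 with a charge of -0.05 e at the reactant end of the path to C3 with a charge of 0.04 e at the transition state. Its other end runs from N9 with a charge of -0.18 e at the reactant end of the path to N9 with a charge of -0.05 e at the transition state. In partner B the path leads from C2 with a charge of 0.11 e at the reactant end of the path to C2 with a charge of 0.07 e at the transition state. Its neighbour runs from C8 with a charge of -0.24 e at the reactant end of the path to C8 with a charge of -0.26 e at the transition state.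

Energies come next. What follows is free energy (harmonic, 1 M) at ωB97M-V/def2-TZVP on geometries from B3LYP-D3(BJ)/def2-SVP in the gas phase, with each barrier counted from the complex of the two partners, wherever nothing else is named. The frontier orbitals come with the HOMO of partner A at -5.4 eV at B3LYP-D3(BJ)/def2-SVP and the LUMO of partner B at -2.2 eV at B3LYP-D3(BJ)/def2-SVP. The gap from the HOMO of partner A to the LUMO of partner B at B3LYP-D3(BJ)/def2-SVP, 3.2 eV, is smaller than the gap from the HOMO of partner B to the LUMO of partner A at B3LYP-D3(BJ)/def2-SVP, 6.4 eV.

The price of reshaping the molecules comes in two parts. The calculation assigns 16.6 kcal/mol of electronic energy to distort partner A into its transition-state shape at B3LYP-D3(BJ)/def2-SVP in the gas phase. For the alkene partner it assigns 15.4 kcal/mol of electronic energy to distort partner B into its transition-state shape at B3LYP-D3(BJ)/def2-SVP in the gas phase. Against these stands an electronic interaction energy of -26.6 kcal/mol between the two distorted partners at the transition state at B3LYP-D3(BJ)/def2-SVP in the gas phase. The 16.6 kcal/mol of electronic energy to distort partner A, the 15.4 kcal/mol of electronic energy to distort partner B and the electronic interaction energy of -26.6 kcal/mol between them add up to the barrier of 5.4 kcal/mol in electronic energy above the separated molecules at B3LYP-D3(BJ)/def2-SVP in the gas phase.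

The step as a whole comes with a reaction energy of -18.6 kcal/mol in free energy (harmonic, 1 M) between the minima at the two ends of the path at ωB97M-V/def2-TZVP//B3LYP-D3(BJ)/def2-SVP in the gas phase. The climb to the saddle point is an 18.0 kcal/mol barrier in free energy (harmonic, 1 M) above the complex of the two partners at ωB97M-V/def2-TZVP//B3LYP-D3(BJ)/def2-SVP in the gas phase. The blind forecast of 20.0 kcal/mol for the barrier in free energy (harmonic, 1 M) above the complex of the two partners at ωB97M-V/def2-TZVP//B3LYP-D3(BJ)/def2-SVP in the gas phase came out 2.0 kcal/mol too high, which counts as a hit.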